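What sits on and next to the reacting atoms can be read from the reaction as drawn: `FC(F)(F)/[C:4](=[CH:9]\CCCC[CH:2]=[CH2:3])[CH:8]=[CH2:1]>>FC(F)(F)[C:4]1=[CH:8][CH2:1][CH2:3][C@H:2]2CCCC[C@H:9]21`. As drawn, from left to right, this step is an intramolecular Diels-Alder reaction.

Which carbons make up the diene? C9, C4, C8 and C1 stand in one chain: C9-C4 is a double bond, C4-C8 a single bond and C8-C1 a double bond.

What does each of these carbons bear? The trifluoromethyl group sits on C4, an inner carbon of the diene, and C4 bears no hydrogen. C8, the other inner carbon, bears one hydrogen. C1 is a methylene end. C9, at the opposite end of the diene, bears one hydrogen and a tether of four methylene groups.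

Where does the tether lead? It ends at C2, which bears one hydrogen and is joined by a double bond to C3, a second methylene end. The reactant is therefore one open chain with no ring, and C2-C3 is the partner of the diene.

Which bonds are new? Two bonds form: C9-C2 forms between the two tethered carbons, and C1-C3 forms between the two methylene ends.

What becomes of the old bonds? C9-C4 drops to a single bond, C8-C1 drops to a single bond, and C2-C3 drops to a single bond. C4-C8 rises to a double bond.

What is new in the product? A six-membered ring of C4, C8, C1, C3, C2 and C9 now holds the one remaining double bond. The four methylene groups of the tether, C2 and C9 make up another six-membered ring, fused to it at C9-C2. The trifluoromethyl group sits on C4, a carbon of the double bond, and C2 and C9 are stereocentres, each with one hydrogen.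

Both barriers count from the reactant at its lowest located minimum, at B3LYP-D3(BJ)/def2-SVP in the gas phase, with geometries and harmonic frequencies of that level; in this class one molecule passes through the saddle point. Vibrations keep half a quantum each even at absolute zero: the zero-point energy; its change on the way to the saddle point goes into the barrier. This reaction's barrier: 16.4 kcal/mol in electronic energy, 17.5 kcal/mol with zero-point energy; the correction is +1.1 kcal/mol. Over 338 counted reactions of the class: a median of +0.8 kcal/mol, +0.4 kcal/mol to +1.1 kcal/mol for four in five. Adding 0.8 kcal/mol to the electronic barrier of each of these reactions gave the one with zero-point energy to within 0.4 kcal/mol in at least four cases in five: the margin to keep. Here: 16.4 kcal/mol plus 0.8 kcal/mol makes 17.2 kcal/mol, against 17.5 kcal/mol computed: 0.3 kcal/mol apart, inside the margin.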